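`CNC(=O)[C@H:5]([CH3:7])[O:2][C:9](SC)=[S:8]`

Notes to self, starting from the drawing. C5 carries a hydrogen, the methyl carbon C7, the oxygen O2 and the carbonyl carbon of a methylamide group, and it is a stereocentre as drawn. O2 links C5 to C9, and C9 bears the doubly bonded sulfur S8 and a methylthio group. The reactant is a xanthate. H7 is one of the three hydrogens on C7. Along the chain from H7 the atoms run C7, C5, O2, C9, S8.

The labelled step is `CNC(=O)[C@H:5]([CH3:7])[O:2][C:9](SC)=[S:8]>>CNC(=O)[CH:5]=[CH2:7].CS[C:9](=[O:2])[SH:8]`.

As drawn, from left to right, this step is a Chugaev elimination.

One molecule splits into two. S8 takes up H7: the H7-S8 bond forms and the H7-C7 bond breaks. C5-O2 breaks in the same step, and this is the cut that separates the two products. Three other bonds change order: C7-C5 rises to a double bond, O2-C9 rises to a double bond, and C9-S8 drops to a single bond. At the saddle point the reacting atoms form a ring of six atoms, and the amide carbonyl is s-cis to the forming C7-C5 double bond. The amide group and the methylthio group keep every bond they have as drawn.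

One fragment is an acrylamide with a methyl on nitrogen: C5 now bears the amide carbonyl and one hydrogen, C7 bears two hydrogens, and the stereocentre is gone. The other fragment is a dithiocarbonate: C9 now bears O2 as its carbonyl oxygen, the methylthio group and S8, and S8 bears the former H7 as a thiol hydrogen.

The geometries come from B3LYP-D3(BJ)/def2-SVP; the barriers, electronic energies in the gas phase, count from the reactant at its lowest located minimum.

36.6 kcal/mol at B3LYP-D3(BJ)/def2-SVP, 43.9 kcal/mol at ωB97M-V/def2-TZVP: this step's barrier moves by +7.3 kcal/mol between the two.

Eight of ten of the 105 steps of its class computed alike show a move between +5.3 kcal/mol and +7.5 kcal/mol, with a median of +6.2 kcal/mol: this step lies inside that span.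

What to allow for on a next step of this class computed alike: 1.3 kcal/mol around the barrier at B3LYP-D3(BJ)/def2-SVP with the class's median added, as in eight of ten or more of these steps.

For this step too the sum came within the allowance: 42.8 kcal/mol, 1.1 kcal/mol from its barrier at ωB97M-V/def2-TZVP; without the median added the miss is 7.3 kcal/mol; this step is itself among the 105 steps counted.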